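How high is the barrier for this step, and how far have the bonds come at the saddle point: `CC(C)=CCC[C@]1(O[C@H]1/[CH:7]=[N:6]\c1ccc(cc1)F)C.C1C[C@H]([N:1]([C:8]2CCCC[CH:4]=2)C1)[C:11]([OH:3])=O>>c1(ccc([NH:6][C@H:7]([C@@H]2O[C@@]2(CCC=C(C)C)C)[C@H:4]2CCCC/[C:8]2=[N+:1]2\CCC[C@H]2[C:11]([O-:3])=O)cc1)F`?

Seeing only these structures, the forecaster pictured the enamine carbon C4 attacking the imine carbon C7 and reasoned that the acid would hand its proton H3 to the imine nitrogen N6.

As drawn, the step is an addition of a proline enamine to an imine.

Let us read the drawing together. In the substrate, C7 and N6 share a double bond, N6 carries a fluorophenyl ring, and C7 is attached to a three-membered ring that contains one oxygen. In the cyclohexanone proline enamine, N1 belongs to the five-membered proline ring and is bonded to C8 of the six-membered ring, where C8 and C4 share a double bond. The acid group on the proline ring holds H3 on O3. Three bonds change outright: C7-C4 forms, N6-H3 forms, and H3-O3 breaks. As drawn, C8-C4 turns into a single bond, N1-C8 becomes double, and C7-N6 drops to a single bond. The product carries a formal plus charge on N1 and a formal minus charge on O3.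

Now the forecaster's reasoning on the energy. It reasoned that charge separation would be the main cost. The forecaster judged the enamine of a cyclic amine to be a strong donor. It expected the neighbouring epoxide to make C7 more electrophilic. From these points the forecaster inferred a figure for the barrier.

Next came the geometry. The forecaster argued that the developing charges would have to be kept together in the gas phase, so the new carbon-carbon bond would need to be reasonably advanced before the proton could move favourably. The forecaster reasoned that N6 would become a much stronger base as C7 pyramidalised. It thought that the carboxylate would be a far weaker base than this nitrogen, and it expected H3 to be largely transferred at the saddle point, with N6-H3 somewhat longer than a finished bond.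

Now we can turn to the calculation.

A neural network potential named OrbMol v2 gave energies and geometries.

Barriers start from the complex of the two partners, in gas-phase electronic energy.

The calculation gives a 15.1 kcal/mol barrier, and the blind forecast of 12.0 kcal/mol for the barrier ended up 3.1 kcal/mol too low. Across the step as a whole there is a reaction energy of -9.4 kcal/mol from one end of the path to the other. Just one starting arrangement and conformer of the partners was followed.

Let us go on to the bonds, one group at a time. The Wiberg bond orders were computed with GFN2-xTB. Around the enamine part, the saddle point has C8-C4 with a bond order of 1.42 in the transition structure and N1-C8 with a bond order of 1.34. The imine and the acid group contribute C7-N6 with a bond order of 1.43 and O3-C11 with a bond order of 1.46.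

Now the carbon-carbon contact. The product side gives a C7-C4 distance of 1.58 Å at the product end, and the saddle point has C7-C4 of length 2.36 Å in the transition state. The guess of 2.05 Å for C7-C4 was 0.31 Å too short. In terms of bonding, the same structure shows C7-C4 with a bond order of 0.29.

That leaves the proton, which we can view from both of its neighbours. The saddle point has H3-O3 with a bond order of 0.10 and N6-H3 with a bond order of 0.79. On the acid side, the reactant gives an H3-O3 distance of 0.99 Å in the path's first minimum, and the saddle point shows H3-O3 of length 1.66 Å at the saddle. On the nitrogen side, the product gives an N6-H3 length of 1.02 Å at the end of the path, and the saddle point shows N6-H3 of length 1.05 Å in the transition structure. The forecast of 1.15 Å for N6-H3 lay 0.10 Å too long. The potential was trained to match ωB97M-V with def2-TZVPD. To agree with DFT on steps of this kind, the energy of the saddle point was lowered by three tenths of a kcal/mol. Zero-point energy is not part of the electronic energies, while a hydrogen moves in this step.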